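`C[C:6](=O)[C@@:2]1(C2CCCC2)[CH:4]=[CH:7][CH:5]=[CH:3]1`

An acetyl group and a cyclopentyl group share one ring carbon, C2, in the step `C[C:6](=O)[C@@:2]1(C2CCCC2)[CH:4]=[CH:7][CH:5]=[CH:3]1>>C[C:6](=O)[C@@H:4]1[C:2](C2CCCC2)=[CH:3][CH:5]=[CH:7]1`. As drawn, from left to right, this step is a [1,5]-sigmatropic shift of an acyl group around a cyclopentadiene ring. In the reactant, C2 is the one saturated carbon of the five-membered ring and carries no hydrogen: its four bonds run to the carbonyl carbon C6, to the cyclopentyl group, and to the ring neighbours C3 and C4. Each of these two neighbours bears one hydrogen and belongs to a ring double bond, C4 to the one with C7 and C3 to the one with C5. The two paths round the ring from C2 are alike as drawn. C6 bears a methyl group and a doubly bonded oxygen, and it keeps both through the step. The cyclopentyl group stays on C2, and C2 and C4 are joined in both structures. C6-C2 breaks and the new bond C6-C4 forms, so the acetyl group passes from C2 to the adjacent ring atom C4. In the same step, C4-C7 drops to a single bond, C5-C3 drops to a single bond, C2-C3 rises to a double bond, and C7-C5 rises to a double bond. In the product `C[C:6](=O)[C@H:4]1[CH:7]=[CH:5][CH:3]=[C:2]1C1CCCC1`, the saturated ring carbon is C4, which bears the acetyl group and one hydrogen, while C2 is now a doubly bonded ring carbon whose one substituent is the cyclopentyl group. On geometries from B3LYP-D3(BJ)/def2-SVP throughout: electronic energies in the gas phase, with barriers from the reactant at its lowest located minimum. This step's barrier reads 17.9 kcal/mol at B3LYP/def2-SVP and 19.8 kcal/mol at B3LYP-D3(BJ)/def2-SVP, a move by +1.9 kcal/mol. Its class, 136 steps computed alike, has a median of +0.4 kcal/mol for that change, with eight of ten from -0.3 kcal/mol to +1.2 kcal/mol: this step lies over the upper end of that span. The class's median move, +0.4 kcal/mol, is small: what counts on a next step of this class computed alike is the allowance: the barrier at B3LYP/def2-SVP with the median added came within 0.8 kcal/mol of the barrier at B3LYP-D3(BJ)/def2-SVP in eight of ten or more of these steps. On this step itself 17.9 kcal/mol with the median added gives 18.3 kcal/mol, 1.5 kcal/mol from the 19.8 kcal/mol at B3LYP-D3(BJ)/def2-SVP: outside that allowance; with nothing added the two barriers lie 1.9 kcal/mol apart; this step is one of the 136 steps counted.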